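In `CCC/[N:4]=[CH:5]/[CH:7]=[CH:3]\[O:9][SiH:2](C)C>>CCC[N:4](/[CH:5]=[CH:7]\[CH:3]=[O:9])[SiH:2](C)C`, N4-Si2 forms and O9-Si2 breaks. Si2 carries two methyl groups and one hydrogen, and this dimethylsilyl group keeps all three of them: it leaves O9 and ends up on N4. Between those two heteroatoms lies a chain of three carbons, C5, C7 and C3, each bearing one hydrogen. The reactant is an imine at one end and a silyl enol ether at the other: N4 carries the propyl group and is doubly bonded to C5, C5 is singly bonded to C7, C7 is doubly bonded to C3, and C3 is singly bonded to O9. The product has the opposite bonding along the same chain: N4 is singly bonded to C5, C5 doubly to C7, C7 singly to C3 and C3 doubly to O9, so an aldehyde group stands at C3, and N4 holds the propyl group, Si2 and C5 by three single bonds. Each of the four bonds of the chain therefore changes its order: C5-C7 rises to a double bond, C3-O9 rises to a double bond, N4-C5 drops to a single bond and C7-C3 drops to a single bond. As drawn, C5 and O9 stand on the same side of the double bond between C7 and C3, and in the product N4 and C3 stand on the same side of the double bond between C5 and C7. Neither drawn structure bears a formal charge, and the one group that changes its place is the silyl group. How high is the barrier for carrying Si2 from O9 to N4? Each number in a solvent rests on single points at the gas-phase geometries, in electronic energy at B3LYP-D3(BJ)/def2-SVP, and is set against the gas phase; the barrier is counted from the minimum at the reactant end of the path; up to 0.5 kcal/mol counts as about the same. For this step the calculation gives a barrier of 3.8 kcal/mol in the gas phase. For acetonitrile, the conductor-like model lowers the barrier by 1.6 kcal/mol; SMD lowers it by 1.7 kcal/mol. For toluene, the conductor-like model lowers the barrier by 0.8 kcal/mol; SMD lowers it by 0.8 kcal/mol. Of the two solvents in the conductor-like model, acetonitrile gives the lower barrier, by 0.8 kcal/mol. The charges are IAO charges. The labelled atoms are Si2, the nitrogen N4, the oxygen O9 and the carbons C5, C7 and C3; at them N4-Si2 forms, O9-Si2 breaks, C5-C7 rises to a double bond, C3-O9 rises to a double bond, N4-C5 drops to a single bond and C7-C3 drops to a single bond. Signs aside, the labelled atoms bear about as much charge at the transition state as at the reactant end of the path. In every 100 steps computed alike whose labelled atoms bear about as much charge, signs aside, at the transition state, acetonitrile in the conductor-like model lowers the barrier in 48, raises it in 17 and leaves it about the same in 35: this step belongs to the 48 with the lower barrier; in SMD acetonitrile lowers this step's barrier.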